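`C=[CH:7]OC(=O)O.O=[C:1]=[O:6]`

C1-C7, O6-H7 and C7-H7 are the bonds at stake, with C1-O6 beside them: which are made and which broken in `C=[CH:7]OC(=O)O.O=[C:1]=[O:6]>>C=[C:7](OC(=O)O)[C:1](=O)[OH:6]`? Steps of two public data sets, computed anew, with the same pattern of forming, breaking and order-changing bonds between the same elements make up its class.

What are the two molecules? The one on the left is the vinyl ester of carbonic acid: a methylene end doubly bonded to C7, and C7 joined to an oxygen that leads on to a carbonyl carbon with a hydroxy group. The one on the right is carbon dioxide, with C1 in the centre, doubly bonded to O6 and to another oxygen that carries no label.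

What sits at the reacting atoms? C7 has three neighbours: the methylene carbon, the ester oxygen and H7. H7 is bonded to C7 alone. C1 has two neighbours, both of them oxygens, and O6 has C1 as its one neighbour. Of the reacting atoms, C7 is the one that bears the ester group and the methylene end.

How do the bonds change? Two bonds form, C1-C7 and O6-H7. One breaks, C7-H7. C1-O6 drops to a single bond. On C7, C1 replaces H7, and H7 ends on O6, all in the same step.

What ring is there? At the saddle point the reacting atoms C1, C7, H7 and O6 form a ring of four atoms.

What is new in the product? The product `C=[C:7](OC(=O)O)[C:1](=O)[OH:6]` has a carboxylic acid group on C7, whose hydroxy oxygen O6 bears the former H7.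

Barriers from the separated molecules, in electronic energy, in the gas phase, on geometries optimised at B3LYP-D3(BJ)/def2-SVP.

From M06-2X/def2-TZVP to ωB97M-V/def2-TZVP this step's barrier goes from 80.1 kcal/mol to 79.3 kcal/mol: by -0.8 kcal/mol. Its class, 89 steps computed alike, has a median of +0.6 kcal/mol for that change, with eight of ten from -0.9 kcal/mol to +1.2 kcal/mol: this step lies inside that span. Add the class's median to a barrier at M06-2X/def2-TZVP: in eight of ten or more of these steps the sum lay within 1.5 kcal/mol of the barrier at ωB97M-V/def2-TZVP; on a next step of the class allow for as much. On this step itself 80.1 kcal/mol with the median added gives 80.7 kcal/mol, 1.4 kcal/mol from the 79.3 kcal/mol at ωB97M-V/def2-TZVP: within that allowance; with nothing added the two barriers lie 0.8 kcal/mol apart; this step is one of the 89 steps counted.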